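What happens to the atoms of dibromoketene and ethyne when the two combine, and what barrier does the step have?

In `O=[C:3]=[C:9](Br)Br.[CH:1]#[CH:6]>>O=[C:3]1[C:9](Br)(Br)[CH:6]=[CH:1]1`, both bromine atoms sit on C9, the terminal carbon of the ketene, while C3, its central carbon, is bonded to oxygen and to C9 and carries no bromine. On the other side, C1 and C6 each carry one hydrogen atom, with a triple bond between them.

The step drawn here, read from left to right, is a [2+2] cycloaddition of a ketene with an alkyne to a cyclobutenone.

The ketene `O=[C:3]=[C:9](Br)Br` is a chain of two double bonds meeting at C3: one joins C3 to oxygen, the other joins C3 to C9. The alkyne `[CH:1]#[CH:6]` has no substituent at either end. All four reacting atoms are carbons. Two bonds form, and each joins a carbon of the ketene to a carbon of the alkyne: C9-C6 links the bromine-bearing carbon to one alkyne carbon, and C3-C1 links the central ketene carbon to the other. Two bonds already present change order: C9-C3 drops to a single bond, and C1-C6 drops to a double bond. Nothing breaks as drawn: the carbon-oxygen double bond at C3, both carbon-bromine bonds at C9 and both carbon-hydrogen bonds stand on each side of the arrow. The two ends of the alkyne are alike as drawn, and the labels alone tell them apart. In `O=[C:3]1[C:9](Br)(Br)[CH:6]=[CH:1]1` the new feature is a ring of four carbons, in which C3 is a ring carbonyl carbon, C9 a saturated carbon bearing both bromines, and C1 and C6 the two hydrogen-bearing carbons of the ring double bond.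

Geometries from B3LYP-D3(BJ)/def2-SVP; on them electronic energies in the gas phase, barriers from the separated molecules.

+0.1 kcal/mol: by so much this step's barrier moves from M06-2X/def2-TZVP, 25.5 kcal/mol, to ωB97M-V/def2-TZVP, 25.6 kcal/mol.

Eight of ten of the 65 steps of its class computed alike show a move between -1.5 kcal/mol and 0.0 kcal/mol, with a median of -0.9 kcal/mol: this step lies over the upper end of that span.

For a next step of this class computed alike: add the class's median to the barrier at M06-2X/def2-TZVP and allow for 0.9 kcal/mol: in eight of ten or more of these steps the sum lay that near the barrier at ωB97M-V/def2-TZVP.

For this step the sum did not come within the allowance: 24.6 kcal/mol, 1.0 kcal/mol from its barrier at ωB97M-V/def2-TZVP; with nothing added the two barriers lie 0.1 kcal/mol apart; this step is one of the 65 steps counted.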